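In `C[CH:4]=[N+:8]=[N-:9].COC[C:5](C)=[S:6]>>COC[C@:5]1(C)[N:9]=[N:8][C@@H:4](C)[S:6]1`, two bonds have to be made: C4-S6 and N9-C5. No bond is drawn as breaking outright, yet the bonding of the reacting atoms changes elsewhere as well. C4-N8 drops to a single bond. S6-C5 drops to a single bond. N8-N9 is drawn double on both sides of the arrow, and the formal charges on N8 and N9 are absent from the product. As drawn, from left to right, this step is a 1,3-dipolar cycloaddition of a diazo compound to a thiocarbonyl group. Partner A is `C[CH:4]=[N+:8]=[N-:9]`, which bears C4, N8 and N9, and partner B is `COC[C:5](C)=[S:6]`, which bears C5 and S6. C4 carries a methyl group and a hydrogen, and it is bonded to N8, the central atom of the chain of C4, N8 and N9. C5 carries a methyl group and a methoxymethyl group, and S6 is its remaining neighbour. The two new bonds join the ends of that chain to the two atoms of S6-C5. The product is a ring of five atoms in which S6 lies between C4 and C5, and N9 is bonded to C5.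

The bond orders are of Wiberg's kind, in the IAO basis and the charges are IAO charges, at B3LYP-D3(BJ)/def2-SVP. How far has each new bond come at the transition state? Which partner gives up electrons? What does it cost to bend each partner into shape?

The saddle point has lengths of 2.51 Å for C4-S6 and 2.27 Å for N9-C5 at the transition state. The product has C4-S6 measuring 1.85 Å at the product end of the path and N9-C5 measuring 1.48 Å. Its electron distribution gives C4-S6 with a bond order of 0.29 at the transition state and N9-C5 with a bond order of 0.28. Elsewhere in the ring, the same structure has C4-N8 with a bond order of 1.35, S6-C5 with a bond order of 1.54 and N8-N9 with a bond order of 2.27. In terms of progress, C4-S6 has made 29% of its change in bond order, and N9-C5 has made 27% of its change in bond order. At the transition state, C4-S6 and N9-C5 are about equally far along, with a synchronicity of 0.96 at the transition state. This is an early transition state, and the path has a single stage. The motion across the saddle point appears as a single imaginary frequency of 288i cm-1; of the stretching of the two forming bonds in the imaginary mode, C4-S6 makes up 43%.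

Turning to the flow of electrons, partner A has given up 0.19 e of charge at the transition state, and partner B has taken up 0.19 e of charge at the transition state. For the energies from here on, barriers are counted from the complex of the two partners; unless something else is named they are given in free energy (harmonic, 1 M), in the gas phase, at ωB97M-V/def2-TZVP//B3LYP-D3(BJ)/def2-SVP. Between the frontier orbitals of the two molecules, the gap from the HOMO of partner B to the LUMO of partner A at B3LYP-D3(BJ)/def2-SVP, 4.7 eV, is larger than the gap from the HOMO of partner A to the LUMO of partner B at B3LYP-D3(BJ)/def2-SVP, 3.6 eV.

Bending each partner into shape has its price: the electronic distortion energy of partner A at B3LYP-D3(BJ)/def2-SVP in the gas phase, 11.7 kcal/mol, is larger than that of partner B, 4.8 kcal/mol. Set against this cost stands an electronic interaction energy of -18.5 kcal/mol between the two distorted partners at the transition state at B3LYP-D3(BJ)/def2-SVP in the gas phase.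

How high is the barrier, and where does the step end? The calculation gives a 10.3 kcal/mol barrier in free energy (harmonic, 1 M) above the complex of the two partners at ωB97M-V/def2-TZVP//B3LYP-D3(BJ)/def2-SVP in the gas phase. The step closes with a -25.8 kcal/mol reaction energy in free energy (harmonic, 1 M) between the minima at the two ends of the path at ωB97M-V/def2-TZVP//B3LYP-D3(BJ)/def2-SVP in the gas phase.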